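I start with the drawn structures. The diene is `[CH2:5]=[CH:9]/[CH:6]=[CH:1]/OC`. Its C1 end carries a methoxy group, and its C5 end is a plain methylene. The other partner is `C=CC(=O)[CH:2]=[CH2:8]`. Its C2 sits next to the carbonyl carbon, and C8 is a methylene end. A second vinyl group hangs on the other side of the carbonyl and stays as drawn.

Now the bonds. C5-C2 forms. C1-C8 forms. C9-C6 rises to a double bond. C5-C9 drops to a single bond, C6-C1 drops to a single bond, and C2-C8 drops to a single bond. The product is `C=CC(=O)[C@H]1CC=C[C@@H](OC)C1`, a cyclohexene. At the transition state the reacting atoms form a ring of six atoms, endo, with the diene s-cis.

How high is the barrier? In which kind of energy? Counted from where? I fix a convention: barriers are counted from the separated molecules; unless something else is named they are given in electronic energy, in the gas phase, at ωB97M-V/def2-TZVP//B3LYP-D3(BJ)/def2-SVP.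

For this saddle point I note a barrier of 16.5 kcal/mol in electronic energy above the separated molecules at ωB97M-V/def2-TZVP//B3LYP-D3(BJ)/def2-SVP in the gas phase.

Next I walk through the kinds of energy. For the vibrational ground level, going from electronic energy to electronic energy with zero-point energy at B3LYP-D3(BJ)/def2-SVP in the gas phase raises the barrier, counted from the separated molecules, by 1.9 kcal/mol. The enthalpy of activation is the heat content of the transition state minus that of the starting point, thermal terms included. For that kind, going from electronic energy to enthalpy at B3LYP-D3(BJ)/def2-SVP in the gas phase moves the barrier, counted from the separated molecules, by 0.9 kcal/mol, which counts as about the same.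

I move one kind further. Here going from electronic energy to free energy (harmonic, 1 atm) at B3LYP-D3(BJ)/def2-SVP in the gas phase raises the barrier, counted from the separated molecules, by 14.9 kcal/mol. What does the treatment of the low modes do? With it, going from electronic energy to free energy (low modes after Grimme, 1 atm) at B3LYP-D3(BJ)/def2-SVP in the gas phase raises the barrier, counted from the separated molecules, by 15.5 kcal/mol. And the standard state? On that count the calculation returns a barrier of 30.2 kcal/mol in free energy (low modes after Grimme, 1 M) above the separated molecules at ωB97M-V/def2-TZVP//B3LYP-D3(BJ)/def2-SVP in the gas phase.

Now the starting point of the count. The two partners form a complex on the way to the saddle point. That complex is a zero of its own. From it I get a barrier of 19.5 kcal/mol in electronic energy above the complex of the two partners at ωB97M-V/def2-TZVP//B3LYP-D3(BJ)/def2-SVP in the gas phase. The same zero also yields a barrier of 22.4 kcal/mol in free energy (low modes after Grimme, 1 M) above the complex of the two partners at ωB97M-V/def2-TZVP//B3LYP-D3(BJ)/def2-SVP in the gas phase.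

How far apart do the two zeros lie at the level of the geometry? There, counted from the complex of the two partners the barrier in electronic energy at B3LYP-D3(BJ)/def2-SVP in the gas phase is 5.1 kcal/mol higher than counted from the separated molecules. One caution: in a basis of this size each partner borrows the other's basis functions once the two are close, which lowers the complex and the transition state by a few kcal/mol against the separated molecules (basis-set superposition).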